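The two starting molecules are `CC(C)(C)[N+:7](=[CH2:9])[O-:1]` and `N#C[C:4](C#N)=[CH2:3]`. In the nitrone, N7 carries a tert-butyl group, a formally negative oxygen O1 and a double bond to the methylene carbon C9. In the alkene, C3 is an unsubstituted methylene end, and C4 bears both cyano groups. The three atoms C9, N7 and O1 can add across C3 and C4 in two orientations, and each gives a saturated ring of five atoms.

On the substituted carbon at oxygen path, C9-C3 forms and O1-C4 forms, which leads to `CC(C)(C)[N:7]1[CH2:9][CH2:3][C:4](C#N)(C#N)[O:1]1`. On the substituted carbon at carbon path, C9-C4 forms and O1-C3 forms, which leads to `CC(C)(C)[N:7]1[CH2:9][C:4](C#N)(C#N)[CH2:3][O:1]1`. In both, C9-N7 drops to a single bond, and the bond between C3 and C4 does likewise.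

From the structures alone, the forecaster reasoned that the nitrone would give electrons chiefly through its oxygen. It reasoned that the alkene would accept them at the methylene end, so that negative charge would gather on the carbon with the two cyano groups. The forecaster judged that joining O1 to C3 should therefore pair both ends well, and that the charged carbon would then close onto C9. For the other orientation the forecaster argued that the oxygen would meet the carbon that is not the accepting end, and that charge arising on C3 would find no cyano group to spread it. The oxygen would also have to approach a carbon that already carries two substituents, with the tert-butyl group nearby. The forecaster expected that the substituted carbon at carbon path would have the lower barrier, by a clear gap.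

As to convention, what follows is electronic energy at ωB97M-V/def2-TZVP on geometries from B3LYP-D3(BJ)/def2-SVP in the gas phase wherever nothing else is named, with each barrier counted from the separated molecules. On the question of which path: the blind forecast that the substituted carbon at carbon path would have the lower barrier holds: the barrier in electronic energy above the separated molecules at ωB97M-V/def2-TZVP//B3LYP-D3(BJ)/def2-SVP in the gas phase on the substituted carbon at oxygen path, 3.6 kcal/mol, is higher than that on the substituted carbon at carbon path, -2.7 kcal/mol. The blind forecast of 5.0 kcal/mol for the gap by which the substituted carbon at carbon path would lie below the other, both barriers taken in electronic energy above the separated molecules at ωB97M-V/def2-TZVP//B3LYP-D3(BJ)/def2-SVP in the gas phase, came out 1.3 kcal/mol too small, which counts as a hit.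

The geometries come next. The saddle point of one orientation shows C9-C3 at 2.03 Å and O1-C4 at 2.44 Å at the transition state of the substituted carbon at oxygen path. That of the other shows C9-C4 at 2.42 Å and O1-C3 at 1.67 Å at the transition state of the substituted carbon at carbon path. For the extent of bonding, bond orders are Wiberg bond orders in the IAO basis, at B3LYP-D3(BJ)/def2-SVP. In one case C9-C3 is further along than O1-C4 at the transition state of the substituted carbon at oxygen path, and the transition state of the substituted carbon at oxygen path is early. In the other, at the transition state of the substituted carbon at carbon path, C9-C4 is less advanced than O1-C3, and the transition state of the substituted carbon at carbon path is central. By the measure of evenness, the synchronicity at the transition state of the substituted carbon at carbon path, 0.54, and that at the transition state of the substituted carbon at oxygen path, 0.51, are about the same.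

From the common zero, the barrier in electronic energy above the separated molecules at ωB97M-V/def2-TZVP//B3LYP-D3(BJ)/def2-SVP in the gas phase of the substituted carbon at oxygen path lies 6.3 kcal/mol above that of the substituted carbon at carbon path. On these computed barriers, the substituted carbon at carbon path is favoured over the substituted carbon at oxygen path, of the paths computed. For the products, the reaction energy in electronic energy between the separate, relaxed molecules of the two sides at ωB97M-V/def2-TZVP//B3LYP-D3(BJ)/def2-SVP in the gas phase on the substituted carbon at carbon path, -31.4 kcal/mol, is lower than that on the substituted carbon at oxygen path, -29.4 kcal/mol.

How far have the forming bonds come in each case? The mean share of their change in bond order that the two forming bonds have made at the transition state of the substituted carbon at oxygen path, 31%, is smaller than that at the transition state of the substituted carbon at carbon path, 44%. In this pair the lower barrier in electronic energy above the separated molecules at ωB97M-V/def2-TZVP//B3LYP-D3(BJ)/def2-SVP in the gas phase goes with the larger mean share of their change in bond order that the two forming bonds have made at the transition state.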